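`CCC(=O)[C@@H:7]1[CH2:6][C:8](OC)=[N:2]1>>CCC(=O)/[CH:7]=[N:2]/[C:8](OC)=[CH2:6]` and `CO[C:8]1=[N:2][C@H:7](C2OCCO2)[CH2:6]1>>CO[C:8](/[N:2]=[CH:7]/C1OCCO1)=[CH2:6]`.

The pair shown is made of two reactions of a single class: from left to right as drawn, a four-electron ring opening of a 1-azetine each time.

One group is swapped between the two structures: where the propanoyl member has a propanoyl group on C7, the 1,3-dioxolan-2-yl member has a 1,3-dioxolan-2-yl group. On the left-hand side of each reaction stands a four-membered ring made of C6, C7, N2 and C8, with a double bond between C8 and N2. On the right-hand side that ring is open, and C7, N2, C8 and C6 form a chain with C6 as a methylene end. The bond changes are alike in both reactions. C6-C7 breaks. N2-C7 rises to a double bond, C6-C8 rises to a double bond, and C8-N2 drops to a single bond. On both sides the changed group is bonded directly to C7, itself an atom whose bonds change: a ring carbon on the left, the chain end double-bonded to N2 on the right. The atom bonded to C7 is a carbonyl carbon in the propanoyl member, bearing the carbonyl oxygen and an ethyl group. In the 1,3-dioxolan-2-yl member it is a carbon of a five-membered ring, bearing both ring oxygens.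

Gas phase and electronic energy are common to the four reaction energies; for both members the reaction energy is taken between the reactant and the product, each at its lowest located minimum, right-hand side less left-hand side; reaction energies are ranked with their signs, the more negative being the lower, and not ranked at 1.0 kcal/mol or less apart; the same structures, those optimised at B3LYP-D3(BJ)/def2-SVP, are used at both levels. The propanoyl member's reaction energy at M06-2X/def2-TZVP amounts to 2.4 kcal/mol, the 1,3-dioxolan-2-yl member's to 7.0 kcal/mol; the two differ by 4.6 kcal/mol, with the propanoyl member the lower. At ωB97M-V/def2-TZVP the reaction energy of the propanoyl member is 4.8 kcal/mol and that of the 1,3-dioxolan-2-yl member 9.1 kcal/mol; the propanoyl member's reaction energy is the lower of the two, by 4.3 kcal/mol. On paper, the 1,3-dioxolan-2-yl member's reaction forwards and the propanoyl member's backwards add up to an exchange, whose energy is the 1,3-dioxolan-2-yl member's reaction energy less the propanoyl member's. Putting ωB97M-V/def2-TZVP in place of M06-2X/def2-TZVP shifts the propanoyl member's reaction energy by +2.4 kcal/mol and the 1,3-dioxolan-2-yl member's by +2.1 kcal/mol; that takes the difference from +4.6 kcal/mol to +4.3 kcal/mol: a change of 0.3 kcal/mol. From 336 reactions of this class 399 pairs were formed and counted: the median sizes are 2.1 kcal/mol for the shift of a reaction energy and 0.2 kcal/mol for the change of a difference; in eight pairs out of ten the change stays at 0.6 kcal/mol or less; ranking is possible at M06-2X/def2-TZVP for 296 pairs: at ωB97M-V/def2-TZVP the ranking comes out the same in 273, opposite in none, too close to call in 23; this pair is part of that count. If a further pair from the class is to be judged, carry the difference at M06-2X/def2-TZVP over unchanged; eight times out of ten the difference at ωB97M-V/def2-TZVP lies within 0.6 kcal/mol of that; the lower member stays the lower in 273 of 296 pairs that can be ranked; the 0.2 kcal/mol of a difference compares with 2.1 kcal/mol for a reaction energy on its own: at least double; the 0.6 kcal/mol reflects how the differences scatter, not how accurate either level is. In this pair the difference changes by 0.3 kcal/mol, within the rule's 0.6 kcal/mol; at M06-2X/def2-TZVP as at ωB97M-V/def2-TZVP, the lower reaction energy belongs to the propanoyl member.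

How often such an estimate holds was counted on some computed cases of the class; for further cases it may hold less often.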